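`C1CC1/[CH:6]=[S+:3]/[O-:1].CC(=O)[C:8]#[CH:4]`

Look at the drawing with me. The cyclopropyl group sits on C6, and C6 is doubly bonded to S3, which also carries O1; S3 bears the formal plus charge and O1 the formal minus. On the other partner, the acetyl group sits on C8, one end of a triple bond, and C4 at the far end carries a hydrogen. Here is the whole step: `C1CC1/[CH:6]=[S+:3]/[O-:1].CC(=O)[C:8]#[CH:4]>>CC(=O)[C:8]1=[CH:4][O:1][S:3][C@@H:6]1C1CC1`.

The step drawn here, read from left to right, is a 1,3-dipolar cycloaddition of a sulfine (a thiocarbonyl oxide) to an alkyne.

What has to change? Two bonds form, C6-C8 and O1-C4. C6-S3 drops to a single bond, and C8-C4 drops to a double bond. The product ring holds five atoms: O1, S3, C6, C8 and C4.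

What would a forecaster make of this from the structures alone? The forecaster reasoned that the acetyl group would pull electron density from the alkyne and lower its empty pi level. The forecaster thought the occupied level of the dipole would sit fairly high and should make a good electronic match. The forecaster concluded that the barrier would lie in the usual range for an activated dipole meeting an activated alkyne.

And the energy of the whole step? The forecaster reasoned that trading two pi bonds for two sigma bonds should pay strongly. The forecaster thought the weak sulfur-oxygen single bond in the ring would take some of that back. It reasoned that the charge delocalisation of the sulfine would be lost as well. The forecaster concluded that the step should still be clearly exothermic.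

Now to the calculation. What follows is electronic energy at ωB97M-V/def2-TZVP on geometries from B3LYP-D3(BJ)/def2-SVP in the gas phase wherever nothing else is named, with each barrier counted from the separated molecules. For this saddle point, the calculation gives a barrier in electronic energy above the separated molecules at ωB97M-V/def2-TZVP//B3LYP-D3(BJ)/def2-SVP in the gas phase that comes to 16.2 kcal/mol. As for the height of the climb, the blind forecast of 15.0 kcal/mol for the barrier in electronic energy above the separated molecules at ωB97M-V/def2-TZVP//B3LYP-D3(BJ)/def2-SVP in the gas phase lies 1.2 kcal/mol under the calculated value and counts as a hit.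

Same geometries, other levels: what do they give? The barrier in electronic energy above the separated molecules in the gas phase, always with the saddle point and the minima on both sides as optimised at B3LYP-D3(BJ)/def2-SVP, comes to 5.0 kcal/mol at B3LYP-D3(BJ)/def2-SVP, 14.4 kcal/mol at B3LYP/6-31G(d), 10.5 kcal/mol at M06-2X/6-311+G(d,p), 18.9 kcal/mol at ωB97X-D/def2-TZVP and 16.2 kcal/mol at ωB97M-V/def2-TZVP. Now set each against the level that made the geometries. For the first comparison, going from B3LYP-D3(BJ)/def2-SVP to B3LYP/6-31G(d)//B3LYP-D3(BJ)/def2-SVP, in electronic energy in the gas phase, raises the barrier, counted from the separated molecules, by 9.4 kcal/mol. In the second, going from B3LYP-D3(BJ)/def2-SVP to M06-2X/6-311+G(d,p)//B3LYP-D3(BJ)/def2-SVP, in electronic energy in the gas phase, raises the barrier, counted from the separated molecules, by 5.5 kcal/mol. In the third, going from B3LYP-D3(BJ)/def2-SVP to ωB97X-D/def2-TZVP//B3LYP-D3(BJ)/def2-SVP, in electronic energy in the gas phase, raises the barrier, counted from the separated molecules, by 13.9 kcal/mol.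

Where does the step lead? The step has a reaction energy in electronic energy between the separate, relaxed molecules of the two sides at ωB97M-V/def2-TZVP//B3LYP-D3(BJ)/def2-SVP in the gas phase that comes to -59.5 kcal/mol. The blind forecast of -28.0 kcal/mol for the reaction energy in electronic energy between the separate, relaxed molecules of the two sides at ωB97M-V/def2-TZVP//B3LYP-D3(BJ)/def2-SVP in the gas phase lies 31.5 kcal/mol over the calculated value. The path has a reaction energy in electronic energy between the minima at the two ends of the path at ωB97M-V/def2-TZVP//B3LYP-D3(BJ)/def2-SVP in the gas phase that comes to -54.0 kcal/mol. The path also has a reaction energy in electronic energy between the minima at the two ends of the path at B3LYP-D3(BJ)/def2-SVP in the gas phase that comes to -63.9 kcal/mol.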